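What happens in the step `CC(C)(C)[N+:9](=[CH2:6])[O-:2].c1csc([C:7]#[CH:4])c1>>CC(C)(C)[N:9]1[CH2:6][CH:4]=[C:7](c2cccs2)[O:2]1`, how far have its bonds come at the transition state, and how high is its barrier?

In the first molecule a tert-butyl group sits on N9. That nitrogen carries the formal positive charge and is bonded to O2, which carries the formal negative charge, and by a double bond to the methylene carbon C6. In the second molecule C4 is the terminal carbon of the triple bond and bears a hydrogen, while C7 bears the thiophene ring, joined through the ring carbon next to sulfur. As drawn, from left to right, this step is a 1,3-dipolar cycloaddition of a nitrone to an alkyne. Partner A is `[CH2:6]=[N+:9]([O-:2])C(C)(C)C`, which bears O2, C6 and N9, and partner B is `[CH:4]#[C:7]c1cccs1`, which bears C4 and C7.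

The product `CC(C)(C)[N:9]1[CH2:6][CH:4]=[C:7](c2cccs2)[O:2]1` holds a ring of five atoms. To reach it, two bonds form, C6-C4 and O2-C7. C6-N9 drops to a single bond, and C4-C7 drops to a double bond. N9 keeps its tert-butyl group and C7 keeps the thiophene ring.

The forecaster reasoned that the alkyne was only weakly activated and that the barrier from the complex would stand somewhat above that of an activated alkyne. It mistook C6 for the better nucleophilic end, which in a nitrone is the oxygen, and reasoned that C6-C4 would join that carbon to the terminal and more electrophilic carbon of the alkyne. The forecaster expected O2-C7 to lag because the aryl group on C7 would stabilise partial positive charge there. It judged that the carbon-carbon bond would be the shorter and the further advanced of the two at the transition state.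

How long are the two forming bonds at that point? The optimised structure has lengths of 2.07 Å for C6-C4 and 2.34 Å for O2-C7 at the transition state. For the carbon-carbon contact, the forecast of 2.18 Å for C6-C4 came out 0.11 Å too long, which counts as a hit. The forecast of 2.35 Å for O2-C7 came out 0.01 Å too long, which counts as a hit. In the finished ring the two bonds come to a C6-C4 distance of 1.50 Å at the product end of the path and an O2-C7 distance of 1.37 Å.

A second measure is the bond order: bond orders are Wiberg bond orders in the IAO basis and charges are IAO charges, at B3LYP-D3(BJ)/def2-SVP. At the saddle point the calculation assigns a C6-C4 bond order of 0.41 at the transition state and an O2-C7 bond order of 0.22. The bonds already present in the two partners stand at a C6-N9 bond order of 1.37, a C4-C7 bond order of 2.41 and an N9-O2 bond order of 1.27. C6-C4 has covered 40% of the way to its product bond order, while O2-C7 has covered 21% of the way to its product bond order. In sequence, along the path O2-C7 lags behind C6-C4. The blind forecast that C6-C4 would be further along than O2-C7 at the transition state holds: C6-C4 is further along than O2-C7 at the transition state. On average the two forming bonds stand at 30% of their change in bond order at the transition state, and the saddle point is early. As for the outline of the path, the path runs in one stage. The motion across the saddle point appears as a single imaginary frequency of 397i cm-1, and C6-C4 makes up 81% of the stretching of the two forming bonds in the imaginary mode.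

Which partner gives electrons on the way there? Partner A has given up 0.05 e of charge at the transition state, and partner B has taken up 0.05 e of charge at the transition state.

How high is the barrier, then? The setting, unless another is named: electronic energy, ωB97M-V/def2-TZVP//B3LYP-D3(BJ)/def2-SVP, the gas phase, with a barrier measured from the complex of the two partners. The calculation arrives at a barrier of 19.5 kcal/mol at ωB97M-V/def2-TZVP//B3LYP-D3(BJ)/def2-SVP in the gas phase, in electronic energy, above the complex of the two partners. The blind forecast of 16.5 kcal/mol for the barrier in electronic energy above the complex of the two partners at ωB97M-V/def2-TZVP//B3LYP-D3(BJ)/def2-SVP in the gas phase came out 3.0 kcal/mol too low.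

What does it cost to bend the two partners into shape, and what does their contact pay back? The 10.7 kcal/mol of electronic energy to distort partner A, the 9.0 kcal/mol of electronic energy to distort partner B and the electronic interaction energy of -12.9 kcal/mol between them add up to the barrier of 6.8 kcal/mol in electronic energy above the separated molecules at B3LYP-D3(BJ)/def2-SVP in the gas phase.

Where does the step end? The path closes the ring with a reaction energy of -44.8 kcal/mol at ωB97M-V/def2-TZVP//B3LYP-D3(BJ)/def2-SVP in the gas phase, in electronic energy, between the minima at the two ends of the path.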